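I start with the drawing: `c1ccc([C:6]#[N+:1][S-:9])cc1.Fc1ccc([C:7]#[CH:2])cc1>>Fc1ccc(-[c:7]2[c:6](-c3ccccc3)[n:1][s:9][cH:2]2)cc1`. On the left stands a chain of three atoms: C6, N1, S9. A phenyl ring sits on C6. C6 is triply bonded to N1, and N1 is singly bonded to S9. N1 carries a formal positive charge. S9 carries a formal negative charge and bears no other group. C6 is one end of the chain, S9 the other. That is one molecule settled.

The other molecule is an alkyne. C7 and C2 share the triple bond. On C7 sits a phenyl ring with a fluorine para to the alkyne. C2 bears a hydrogen and nothing else. C7 and C2 are the two ends of this molecule. Settled too.

Now the right-hand side. The product holds a five-membered ring. Going round it I meet C7, C6, N1, S9 and C2. The phenyl ring is still on C6. The fluorinated ring is still on C7. The hydrogen is still on C2. N1 stays between C6 and S9 and gets no new partner. So I can name what must happen. Two bonds form: C6-C7 and S9-C2. C6-C7 joins the two carbons that carry the rings. S9-C2 joins the sulfur to the carbon that carries the hydrogen. Which end goes to which is fixed by the drawing.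

As drawn, from left to right, this step is a 1,3-dipolar cycloaddition of a nitrile sulfide to an alkyne.

I want numbers along the path now, and I fix my terms for them. The setting, unless another is named: electronic energy, B3LYP-D3(BJ)/def2-SVP, the gas phase, with a barrier measured from the complex of the two partners. The charges are IAO charges and the bond orders are of Wiberg's kind, in the IAO basis.

I walk from the reactant end. My eyes stay on C6 and C7, and on S9 and C2. At 24% of the stretch of the path in which the bonds change, the electronic energy at B3LYP-D3(BJ)/def2-SVP in the gas phase is 15.4 kcal/mol above the complex of the two partners, with C6-C7 at 2.46 Å (bond order 0.16), S9-C2 at 2.56 Å (0.26).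

Where does the transition state lie? The transition state is reached at 29% of the stretch of the path in which the bonds change.

How high is the barrier? The climb comes out as a barrier of 15.7 kcal/mol in electronic energy above the complex of the two partners at B3LYP-D3(BJ)/def2-SVP in the gas phase, and beside it stands a barrier of 17.7 kcal/mol in electronic energy above the complex of the two partners at ωB97M-V/def2-TZVP//B3LYP-D3(BJ)/def2-SVP in the gas phase.

How far have the two forming bonds changed at the transition state? The two forming bonds have made 22% of their change in bond order at the transition state, on average: by that measure (under 40% early, over 60% late) it is early; where it lies on the way, in per cent of the stretch, is another measure. The path runs in one stage.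

I go on along the path and look again at C6-C7 and S9-C2. At 99% of the stretch of the path in which the bonds change, the electronic energy at B3LYP-D3(BJ)/def2-SVP in the gas phase is 51.1 kcal/mol below the complex of the two partners, with C6-C7 at 1.49 Å (bond order 1.14), S9-C2 at 1.85 Å (1.13). From the point at 99% of that stretch the energy has 16.5 kcal/mol yet to fall to the minimum at the product end of the path. The calculation gives a reaction energy of -67.6 kcal/mol in electronic energy between the minima at the two ends of the path at B3LYP-D3(BJ)/def2-SVP in the gas phase. On the same geometries the more reliable ωB97M-V/def2-TZVP gives this step a reaction energy of -77.0 kcal/mol.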